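The bonds to be made in `COCc1ccc([C:4]#[N+:6][S-:7])cc1.Cl[C:5]#[CH:8]>>COCc1ccc(-[c:4]2[n:6][s:7][cH:8][c:5]2Cl)cc1` are two: C4-C5 forms between the carbon end of the nitrile sulfide and the chlorine-bearing carbon of the alkyne, and S7-C8 forms between the sulfur end of the nitrile sulfide and the terminal carbon of the alkyne. No bond is drawn as breaking. C4-N6, a triple bond on the left of the arrow, and C5-C8, the triple bond of the alkyne, both end as bonds of the new ring. One molecule is a nitrile sulfide, a chain of three atoms, C4, N6 and S7, in which N6 carries a formal positive charge and S7 a formal negative charge. C4 is bonded to a benzene ring, and the ring carbon para to that attachment bears a methoxymethyl group. N6 and S7 carry no substituent. The other molecule is chloroethyne, a terminal alkyne of two carbons: C5 bears the chlorine and C8 bears the hydrogen. The product holds a new five-membered ring, an isothiazole, with its nitrogen and sulfur adjacent. In that ring, C4 bears the aryl group, C5 the chlorine and C8 the hydrogen, and S7 has C8 as its new neighbour.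

This reaction's class has a card (a summary in numbers, counted over reactions of one class), which rests on 37 reactions of our own computing; each is, as drawn, a 1,3-dipolar cycloaddition of a nitrile sulfide to an alkyne; these reactions all pair a nitrile sulfide with a terminal alkyne; of each the card counts the path that bonds the substituted carbon of the alkyne to the carbon end of the dipole. A barrier counts from the separated molecules; all energies are electronic, at ωB97M-V/def2-TZVP//B3LYP-D3(BJ)/def2-SVP in the gas phase. The barriers on the card centre on a median of 11.8 kcal/mol and, for eight of ten, stay between 10.7 kcal/mol and 12.5 kcal/mol. For a member left out, the estimate by the others' median lies 0.6 kcal/mol from its calculated barrier on the mean; it comes within two kcal/mol for 100% of the members. The other members' median gives this reaction 11.8 kcal/mol. This reaction's own calculation finds a barrier of 12.3 kcal/mol. Of the card's barriers eight in ten fill a range, and this one lies inside it. At 0.5 kcal/mol too low, the estimate's miss is about as large as the card's mean error of 0.6 kcal/mol. At the saddle point, C4-C5: between 2.38 Å and 2.40 Å in eight of ten of the card's reactions, 2.38 Å by the card's estimate, 2.37 Å in the calculation; S7-C8: between 2.66 Å and 2.68 Å in eight of ten of the card's reactions, 2.67 Å by the card's estimate, 2.66 Å in the calculation.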